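`N[c:9]1[cH:3][nH:4][c:7](=O)[nH:5]1`

Let me list the bonds. C7-H5 forms. N5-H5 breaks. N4-C7 breaks. That is the drawn change, and I take it one bond at a time.

The starting structure is `N[c:9]1[cH:3][nH:4][c:7](=O)[nH:5]1`, a ring of five atoms. N5 carries H5. N5 is bonded to C7, the carbonyl carbon, and C7 is bonded to N4 on its other side. N4 goes on to C3, C3 to C9, and C9 back to N5. The amino group stands on C9.

H5 moves from N5 to the neighbouring C7. C7 lets go of N4, so the ring opens. What remains is a chain, `[H]/[N:4]=[CH:3]/[C:9](N)=[N:5]\[CH:7]=O`. C7 ends up as a formyl carbon, still attached to N5.

Now the drawn double bonds. In the chain, C9-N5 rises to a double bond. C3-N4 rises to a double bond. C9-C3 drops to a single bond. N4 keeps its own hydrogen and becomes an imine end.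

At the saddle point the reacting atoms form a ring of six atoms. I note that and move on.

What do I want to know? How high is the barrier? How much does that number move when the level is changed while the structures stay as they are? Which way does each level move it?

I need a convention: the level is B3LYP-D3(BJ)/def2-SVP in the gas phase and the energies are given in electronic energy, unless something else is named; a barrier is counted from the minimum at the reactant end of the path.

Barriers come next. The calculation gives one line for all three levels: keeping the structures of the saddle point and of the minima on both sides as B3LYP-D3(BJ)/def2-SVP gave them, the barrier in electronic energy above the minimum at the reactant end of the path in the gas phase is 73.2 kcal/mol at B3LYP-D3(BJ)/def2-SVP, 75.3 kcal/mol at M06-2X/def2-TZVP and 74.2 kcal/mol at ωB97M-V/def2-TZVP.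

Now the reaction energies, ring against chain. At the geometry's own level the calculation gives a reaction energy in electronic energy between the minima at the two ends of the path at B3LYP-D3(BJ)/def2-SVP in the gas phase that comes to 30.1 kcal/mol. The next level in my order gives a reaction energy in electronic energy between the minima at the two ends of the path at M06-2X/def2-TZVP//B3LYP-D3(BJ)/def2-SVP in the gas phase that comes to 31.1 kcal/mol. The third level gives a reaction energy in electronic energy between the minima at the two ends of the path at ωB97M-V/def2-TZVP//B3LYP-D3(BJ)/def2-SVP in the gas phase that comes to 29.8 kcal/mol.

Then the shifts in the barrier, same order of levels. For the one, set against B3LYP-D3(BJ)/def2-SVP, M06-2X/def2-TZVP//B3LYP-D3(BJ)/def2-SVP raises the barrier, counted from the minimum at the reactant end of the path, by 2.0 kcal/mol, both in electronic energy in the gas phase. For the other, set against B3LYP-D3(BJ)/def2-SVP, ωB97M-V/def2-TZVP//B3LYP-D3(BJ)/def2-SVP moves the barrier, counted from the minimum at the reactant end of the path, by 1.0 kcal/mol, which counts as about the same, both in electronic energy in the gas phase.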